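Bonds to make and break, by label, in this step: `CC(C)=[C:4](N)[CH:9](N)[C-:2]=[NH2+:5]>>CC(C)=[C:4](N)/[C:2]([NH2:5])=[CH:9]/N`. This step is classed by the bonds that change in it: a carbon-carbon bond forms, a carbon-carbon bond breaks, a carbon-carbon single bond becomes a double bond and a carbon-nitrogen double bond becomes a single bond; the other members are steps that start from one molecule, taken from a public data set and computed anew, that share this pattern. The class takes in which changing bonds share an atom and leaves out all else in a structure; in size the members go up to 10 non-hydrogen atoms.

C4-C2 forms and C4-C9 breaks, while C2-N5 drops to a single bond and C2-C9 rises to a double bond. The reactant is one open chain, neutral overall, with its two formal charges on the pair C2 and N5. C2 is drawn as a carbon with a formal minus, bonded to C9 and to N5 alone, and it bears no hydrogen. N5 carries the formal plus and two hydrogens. C9 is a saturated carbon between C4 and C2, with one hydrogen and an amino group. C4 bears an amino group of its own and is doubly bonded to a carbon that holds two methyl groups. At the saddle point three of the four labelled atoms form a ring and the other lies outside it. The product is a neutral diene with three amino groups: C2 now bears C4, the amino group of N5 and a double bond to C9, and C9 bears one hydrogen and its amino group. The drawing places C4 and the amino group on C9 on opposite sides of that double bond.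

Both barriers are electronic energies in the gas phase, counted from the minimum at the reactant end of the path, on geometries from B3LYP-D3(BJ)/def2-SVP. At B3LYP/def2-SVP this step's barrier is 24.9 kcal/mol, at B3LYP-D3(BJ)/def2-SVP 25.1 kcal/mol: a move by +0.2 kcal/mol. Of its class 137 steps are computed alike: for them that move has a median of +0.2 kcal/mol, and eight of ten lie between -0.4 kcal/mol and +0.6 kcal/mol: this step lies inside that span. A small median move, +0.2 kcal/mol: the allowance is what to mind; for a next step of this class computed alike, add the class's median to its barrier at B3LYP/def2-SVP and allow 0.6 kcal/mol either way for the barrier at B3LYP-D3(BJ)/def2-SVP: eight of ten or more of the counted steps lay inside. With nothing added this step's barriers at B3LYP/def2-SVP and at B3LYP-D3(BJ)/def2-SVP lie 0.2 kcal/mol apart; once the median is added the distance is 0.0 kcal/mol (the sum: 25.1 kcal/mol): within the allowance. This step is itself among the 137 steps counted.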